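`CC(=O)OC[c:2]1[n:8][n:7][cH:11][n:3][n:9]1.[CH:6]#[CH:1]`

Reading the drawing: an acetoxymethyl group sits on C2 of the tetrazine ring, a lone hydrogen sits on C11, and C6 and C1 of acetylene carry one hydrogen each: `CC(=O)OC[c:2]1[n:8][n:7][cH:11][n:3][n:9]1.[CH:6]#[CH:1]>>CC(=O)OC[C@:2]12[N:8]=[N:7][C@H:11]([N:3]=[N:9]1)[CH:1]=[CH:6]2`. The step drawn here, read from left to right, is a Diels-Alder reaction of an azine with an alkyne.

Two molecules stand on the left. The one with the ring, `CC(=O)OC[c:2]1[n:8][n:7][cH:11][n:3][n:9]1`, is a six-membered ring of two carbons and four nitrogens, with C2 and C11 opposite each other and the ester group joined to C2 through a methylene. The other, `[CH:6]#[CH:1]`, is plain acetylene, and its two carbons are alike as drawn, so the labels C6 and C1 mark no difference between them. The substituents on the ring carbons do differ: acetoxymethyl at C2, hydrogen at C11.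

One molecule stands on the right, `CC(=O)OC[C@:2]12[CH:6]=[CH:1][C@H:11]([N:7]=[N:8]1)[N:3]=[N:9]2`, a bicycle with C2 and C11 as bridgeheads and three bridges of two atoms each: N8 and N7, N9 and N3, C6 and C1. Two bonds are new on the product side: C2-C6 forms and C11-C1 forms. No drawn bond breaks, and no atom leaves. C6-C1, the triple bond of acetylene, drops to a double bond. C2-N8, C2-N9, N7-C11 and N3-C11: each drops to a single bond. N8-N7 and N9-N3: each rises to a double bond.

Each reaction energy is the difference between the separate, relaxed molecules of the two sides: what the product side has, less what the reactant side has; in this class two molecules become one; a single level serves throughout, B3LYP-D3(BJ)/def2-SVP in the gas phase, for geometries and harmonic frequencies too; 298.15 K, every species an ideal gas at 1 atm; the entropy term means minus the temperature times the entropy of the product side less that of the reactant side, so lost entropy shows as a plus. This step's reaction energy is -43.0 kcal/mol in electronic energy and -27.5 kcal/mol in free energy: a correction of +15.5 kcal/mol. Two molecules end as one, so free motion has turned into vibration: the entropy term alone comes to +13.1 kcal/mol; the remaining +2.4 kcal/mol of the correction comes from zero-point energy and thermal enthalpy. Whatever the class, over 30,148 computed steps in which two molecules become one, the largest with 28 non-hydrogen atoms, the corrections have +18.1 kcal/mol as their median, and four in five of them lie from +16.0 kcal/mol to +19.8 kcal/mol; without a class to go by, the rule by the count of molecules gives the estimate: the electronic reaction energy plus 18.1 kcal/mol, with a margin of 2.1 kcal/mol. That margin comes from the classes counted, most of them cycloadditions, and does not hold for every class: many steps that join two molecules add only about 15 kcal/mol. In this one class 182 steps are counted: median correction +17.7 kcal/mol, four fifths of them between +15.7 kcal/mol and +19.3 kcal/mol; this step lies under that range. The class's rule gives a further step's reaction energy in free energy as its electronic reaction energy plus 17.7 kcal/mol, and its margin is 2.0 kcal/mol, and at least four in five of the counted corrections lie that near the median; such a margin covers the correction alone and says nothing of how accurate either reaction energy is. This step by the count of molecules: -24.9 kcal/mol, against -27.5 kcal/mol from the calculation, a gap of 2.6 kcal/mol, outside the count's margin of 2.1 kcal/mol. Worked with the class's median, -43.0 kcal/mol plus 17.7 kcal/mol comes to -25.3 kcal/mol, which lies 2.2 kcal/mol from the computed -27.5 kcal/mol, outside the class's margin of 2.0 kcal/mol; here the class's rule comes nearer.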